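What could be seen beforehand was the drawing and the list of bonds that change: `[H]/N=[C:1](/[N:7](N)[C:3]#N)[CH3:6]>>N#[C:3][CH3:6].N=[C:1]=[N:7]N`. The forecaster could see no energy, no length and no charge. On the left, C1 carries the methyl carbon C6, an imine nitrogen and N7. N7 in turn carries an amino group and the cyano carbon C3. On the right stand two separate molecules: the methyl carbon now sits on the cyano carbon, and C1 sits between two nitrogens with a double bond to each. On the list, C6-C3 forms, C6-C1 breaks and N7-C3 breaks, while N7-C1 rises to a double bond. The reacting atoms C1, C6, C3 and N7 form a ring of four atoms at the transition state. The imine nitrogen and the amino group stand outside that ring.

The forecaster reasoned that a saturated methyl group would have to migrate through this four-membered arrangement while partly bonded to two carbons at once. It argued that methyl would offer no lone pair or pi system to support a bridging position. The forecaster judged such a shift to be costly in itself. Electron push from the nitrogen next to the breaking bond should give some help. Electron pull from the cyano nitrogen should give some more. The forecaster expected the linear cyano carbon to have to bend as the methyl attached, and that bending should add to the cost. The barrier estimate was meant to weigh that cost against that help.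

For the transition state, the forecaster pictured the methyl roughly midway between the two carbons. It expected the methyl to stay slightly closer to C1, since it judged the cyano carbon a reluctant acceptor and mistook the departing bond for the stronger one, though a methyl is in fact bound more strongly to a cyano carbon than to an imine carbon. From that near-symmetric bridging the forecaster concluded that the transition state would be central.

Now the computed path. Energies are given in electronic energy at ωB97M-V/def2-TZVP//B3LYP-D3(BJ)/def2-SVP in the gas phase, unless something else is named, and a barrier is counted from the minimum at the reactant end of the path.

The height of the climb comes first, and the calculation arrives at a barrier in electronic energy above the minimum at the reactant end of the path at ωB97M-V/def2-TZVP//B3LYP-D3(BJ)/def2-SVP in the gas phase that comes to 99.1 kcal/mol. The blind forecast of 52.0 kcal/mol for the barrier in electronic energy above the minimum at the reactant end of the path at ωB97M-V/def2-TZVP//B3LYP-D3(BJ)/def2-SVP in the gas phase lies 47.1 kcal/mol under the calculated value. Between the two ends of the path, the step comes out with a reaction energy in electronic energy between the minima at the two ends of the path at ωB97M-V/def2-TZVP//B3LYP-D3(BJ)/def2-SVP in the gas phase that comes to 6.6 kcal/mol.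

The saddle point itself carries a single imaginary frequency of 674i cm-1. The atoms moving in that mode are mainly those around the methyl carbon: C6-C3 makes up 61% of the stretching of the three forming and breaking bonds in the imaginary mode, and C6-C1 makes up 33% of the stretching of the three forming and breaking bonds in the imaginary mode, and N7-C3 makes up 5% of the stretching of the three forming and breaking bonds in the imaginary mode.

Take the bond that the methyl leaves: the path has C6-C1 at 1.51 Å at the reactant end of the path and then C6-C1 at 2.24 Å at the transition state. The forecast of 2.10 Å for C6-C1 is 0.14 Å shorter than the calculated value and counts as a hit. On the receiving side comes C6-C3 at 1.46 Å at the product end of the path, and with it C6-C3 at 1.85 Å at the transition state. The forecast of 2.20 Å for C6-C3 is 0.35 Å longer than the calculated value. Set side by side in the optimised structure, C6-C3 at the transition state, 1.85 Å, is shorter than C6-C1, 2.24 Å. The guess that the methyl would stay slightly closer to C1 does not hold. The bond from N7 to the cyano carbon has N7-C3 at 1.34 Å at the reactant end of the path and then N7-C3 at 1.43 Å at the transition state.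

Lengths alone leave open how far each bond has come, and for that the electrons have to be counted. Bond orders are Wiberg bond orders in the IAO basis and charges are IAO charges, at B3LYP-D3(BJ)/def2-SVP. The saddle point has C6-C3 with a bond order of 0.56 at the transition state, C6-C1 with a bond order of 0.23 and N7-C3 with a bond order of 0.91. The bond that ends up double stands as N7-C1 with a bond order of 1.37.

How far has each bond come on its way from one end of the path to the other? C6-C1 stands at 78% of its change in bond order. Beside that, C6-C3 stands at 51% of its change in bond order, and N7-C3 stands at 22% of its change in bond order. The three forming and breaking bonds have made 50% of their change in bond order on average. Over the whole path, the path has a single stage. The blind forecast that the transition state would be central holds: the transition state is central.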